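What am I looking at in this step, atom by atom, and how high is its barrier?

Start with the groups on the ring, in the step as drawn: `O=[c:2]1[o:1][n:4][c:9](-[c:5]2ccccc2Cc2ccccc2)[o:6]1>>O=[C:2]=[O:1].c1ccc(Cc2cccc[c:5]2[N:4]=[C:9]=[O:6])cc1`. The step drawn here, read from left to right, is a loss of carbon dioxide from a dioxazolone to an isocyanate (the Lossen type).

The reactant holds one five-membered ring of two carbons, two oxygens and one nitrogen, closed in the sequence C2, O1, N4, C9, O6. C2 is bonded to both ring oxygens, O1 and O6, and it also carries an exocyclic carbonyl oxygen, which has no label. N4 has O1 on one side and C9 on the other, and it carries no substituent. As drawn, N4 is doubly bonded to C9, and those two atoms remain doubly bonded in the product. C9 holds the one carbon substituent on the ring: an aryl group, joined through its carbon C5. The carbon next to C5 in that benzene ring bears a benzyl group, a methylene bridge to a second phenyl ring. The bridge and the second phenyl ring carry no labelled atom, and they stand unchanged in the product.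

Now the bonds. N4-O1 breaks, C2-O6 breaks and C5-C9 breaks. C5-N4 forms. C9-O6 rises to a double bond, and O1-C2 rises to a double bond.

New in the products are an isocyanate group on C5, where N4 now bears the aryl ring and C9 ends in O6, and a free molecule of carbon dioxide, built from C2, O1 and the unlabelled oxygen.

On geometries from B3LYP-D3(BJ)/def2-SVP throughout: electronic energies in the gas phase, with barriers from the reactant at its lowest located minimum. Between B3LYP-D3(BJ)/def2-SVP and B3LYP-D3(BJ)/def2-TZVP this step's barrier moves by -3.3 kcal/mol: from 38.3 kcal/mol to 35.0 kcal/mol. Over 132 steps of the class, computed alike, that change has a median of -3.9 kcal/mol; its middle eight tenths run from -4.5 kcal/mol to -3.1 kcal/mol: this step lies inside that span. For a next step of this class computed alike: add the class's median to the barrier at B3LYP-D3(BJ)/def2-SVP and allow for 0.8 kcal/mol: so near the sum came to the barrier at B3LYP-D3(BJ)/def2-TZVP in eight of ten or more of these steps. For this step the sum is 34.4 kcal/mol and the barrier at B3LYP-D3(BJ)/def2-TZVP 35.0 kcal/mol: 0.6 kcal/mol apart, within the allowance. This step's barrier is better taken from ωB97M-V/def2-TZVP, which on the same geometries gives 42.7 kcal/mol.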